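`CO/[CH:5]=[CH:6]/[CH2:4][B:1](Cl)Cl>>CO[C@@H:5]([CH:6]=[CH2:4])[B:1](Cl)Cl`

`N#CC/[CH:5]=[CH:6]/[CH2:4][B:1](Cl)Cl>>N#CC[C@H:5]([CH:6]=[CH2:4])[B:1](Cl)Cl`

Each of the two reactions drawn here, read from left to right, is a 1,3-borotropic shift of an allylboron compound.

One group separates the two structures: the methoxy member carries a methoxy group on C5, and the cyanomethyl member carries a cyanomethyl group on that same carbon. The rest of the drawing is shared. Each reactant has a boron atom, B1, bearing two chlorines and joined to the methylene carbon C4; C4 is joined to C6, and C6 is double-bonded to C5. In both reactions the B1-C5 bond forms and the B1-C4 bond breaks. C4-C6 rises to a double bond, and C6-C5 drops to a single bond. The changed group therefore stands on an atom that gains a bond, C5, the one that receives boron. Each product has B1, still with its two chlorines, on C5, which also holds one hydrogen, the changed group and a vinyl group made up of C6 and C4.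

All barriers here are electronic energies in the gas phase; the geometries come from B3LYP-D3(BJ)/def2-SVP for both levels; at 1.0 kcal/mol or less a gap counts as too close to call; the two barriers have the same kind of zero: the reactant at its lowest located minimum. At B3LYP/def2-SVP the calculation gives 35.1 kcal/mol for the methoxy member and 27.1 kcal/mol for the cyanomethyl member: the two lie 8.0 kcal/mol apart, and the cyanomethyl member has the lower barrier. The methoxy member's barrier stands at 33.4 kcal/mol and the cyanomethyl member's at 24.7 kcal/mol at B3LYP-D3(BJ)/def2-SVP; the cyanomethyl member's is the lower by 8.7 kcal/mol. The change from B3LYP/def2-SVP to B3LYP-D3(BJ)/def2-SVP moves the methoxy member's barrier by -1.7 kcal/mol and the cyanomethyl member's by -2.4 kcal/mol; the gap between the two, counted as the cyanomethyl member's barrier less the methoxy member's, changes from -8.0 kcal/mol to -8.7 kcal/mol, by 0.7 kcal/mol. For the 130 pairs counted in this class, which 95 reactions make up, the same change of level moves a barrier by 2.5 kcal/mol in the median and a pair's gap by 0.6 kcal/mol, sizes without sign; eight of ten gaps move by 1.1 kcal/mol or less; 90 of the pairs have a gap that is called at B3LYP/def2-SVP: at B3LYP-D3(BJ)/def2-SVP the order is kept in 83 of these, turned round in none and too close to call in 7; this pair is one of those counted. If a further pair of this class is in question, take the gap at B3LYP/def2-SVP as the estimate of the gap at B3LYP-D3(BJ)/def2-SVP, usually to within 1.1 kcal/mol; against a gap's 0.6 kcal/mol, a barrier's own median move is 2.5 kcal/mol: twice as much or more; what is counted is what the change of level does to a pair's gap, not the error of either level. This pair's own move of the gap, 0.7 kcal/mol, lies within the 1.1 kcal/mol that covers eight cases of ten; the order of the two holds, with the cyanomethyl member the lower at B3LYP/def2-SVP as at B3LYP-D3(BJ)/def2-SVP.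

How often such an estimate holds was counted on some computed cases of the class; for further cases it may hold less often.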